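Take this reaction: `c1ccc(-[c:8]2nc[cH:5][n:7][n:1]2)cc1.Cl[C:2]#[CH:3]>>Cl[c:2]1[cH:5]cn[c:8](-c2ccccc2)[cH:3]1.[N:7]#[N:1]`. What sits on the reacting atoms? In the six-membered ring on the left you find the phenyl group on C8, with N1 next to it. C5 carries a hydrogen and has N7 next to it, and N1 and N7 are bonded to each other. Three of the ring atoms are nitrogen. On the alkyne, C2 carries the chlorine and C3 carries a hydrogen. Now compare the two sides of the arrow. C8-C3 and C5-C2 are new bonds, C8-N1 and N7-C5 are lost, and N1 leaves the ring with N7 as dinitrogen.

The step drawn here, read from left to right, is a Diels-Alder reaction of a triazine or pyridazine with an alkyne in which dinitrogen leaves in the same kinetic step. From the saddle point the path followed at this level leads down to the aromatic ring and dinitrogen and passes the bicyclic adduct's geometry without stopping at a minimum.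

How high is the barrier of this step? Hold on: which barrier do you mean? One saddle point carries several correct numbers. Which kind of energy are you quoting, and from which zero are you counting?

Let us fix the terms: here the level is ωB97M-V/def2-TZVP//B3LYP-D3(BJ)/def2-SVP in the gas phase, energies are told in electronic energy and a barrier is measured from the separated molecules, save where something else is named. On those terms the saddle point carries a 24.5 kcal/mol barrier in electronic energy above the separated molecules at ωB97M-V/def2-TZVP//B3LYP-D3(BJ)/def2-SVP in the gas phase.

Now walk through the kinds of energy, one at a time. What about zero-point energy? The calculation has a 24.9 kcal/mol barrier in electronic energy with zero-point energy above the separated molecules at ωB97M-V/def2-TZVP//B3LYP-D3(BJ)/def2-SVP in the gas phase. And enthalpy? Here you read a 24.2 kcal/mol barrier in enthalpy above the separated molecules at ωB97M-V/def2-TZVP//B3LYP-D3(BJ)/def2-SVP in the gas phase.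

The free energy of activation is the free-energy difference between the saddle point and the starting molecules, the quantity on which a rate constant depends. In this case you meet a 36.4 kcal/mol barrier in free energy (harmonic, 1 atm) above the separated molecules at ωB97M-V/def2-TZVP//B3LYP-D3(BJ)/def2-SVP in the gas phase. Turn to the treatment of the low modes, and the saddle point has a 36.9 kcal/mol barrier in free energy (low modes after Grimme, 1 atm) above the separated molecules at ωB97M-V/def2-TZVP//B3LYP-D3(BJ)/def2-SVP in the gas phase. Then comes the standard state, which you can read in both treatments. One entry is a 34.6 kcal/mol barrier in free energy (harmonic, 1 M) above the separated molecules at ωB97M-V/def2-TZVP//B3LYP-D3(BJ)/def2-SVP in the gas phase. The other is a 35.0 kcal/mol barrier in free energy (low modes after Grimme, 1 M) above the separated molecules at ωB97M-V/def2-TZVP//B3LYP-D3(BJ)/def2-SVP in the gas phase.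

Where did all of these start? From the separated molecules. How far apart do the two zeros lie? Counted from the complex of the two partners the barrier in electronic energy at B3LYP-D3(BJ)/def2-SVP in the gas phase is 5.4 kcal/mol higher than counted from the separated molecules. The depth of the complex is no sharp number here: in a double-zeta basis close partners borrow each other's basis functions, and that lowers both the complex and the transition state by a few kcal/mol against the separated molecules. Now look at the saddle point from the complex. You read a 28.4 kcal/mol barrier in electronic energy above the complex of the two partners at ωB97M-V/def2-TZVP//B3LYP-D3(BJ)/def2-SVP in the gas phase. For free energy, the same zero has a 30.2 kcal/mol barrier in free energy (low modes after Grimme, 1 M) above the complex of the two partners at ωB97M-V/def2-TZVP//B3LYP-D3(BJ)/def2-SVP in the gas phase.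

Where does the step lead? The path has a reaction energy of -101.8 kcal/mol in electronic energy between the minima at the two ends of the path at B3LYP-D3(BJ)/def2-SVP in the gas phase. The step has a reaction energy of -105.3 kcal/mol in electronic energy between the minima at the two ends of the path at ωB97M-V/def2-TZVP//B3LYP-D3(BJ)/def2-SVP in the gas phase.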